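Groups at the reacting atoms, read off `C/[CH:3]=[C:2](\Cl)C(=[OH+])[CH:7]=[CH2:8]>>C[C@H:3]1[CH2:8][CH+:7]C(O)=[C:2]1Cl`: C3 carries a methyl group and one hydrogen, C2 carries a chlorine, C7 carries one hydrogen, and C8 is a methylene end. The step drawn here, read from left to right, is a Nazarov cyclisation.

The reactant `[CH2:8]=[CH:7]C(=[OH+])/[C:2](Cl)=[CH:3]/C` is an open-chain cation. Its central carbon has no label in the drawing. This carbon is bonded to C2 and to C7, and it carries a protonated carbonyl oxygen, which is where the positive charge is drawn. On one side of it stands the double bond between C2 and C3, with C2 attached directly and C3 at the outer end. As drawn, the methyl group and the chlorine lie on the same side of that double bond. On the other side stands a vinyl group, with C7 attached directly and C8 at the outer end. So the two ends of the chain are C3 and C8, and these are the atoms that join.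

C8-C3 forms, C8-C7 drops to a single bond, and C2-C3 drops to a single bond. The product `C[C@H:3]1[CH2:8][CH+:7]C(O)=[C:2]1Cl` has a new five-membered carbon ring. Going round it, the ring atoms are C3, C8, C7, the formerly carbonyl carbon, and C2. C3 is now a stereocentre with its methyl group and hydrogen, and C8 is a ring methylene. C7 bears its hydrogen and the positive charge as drawn. The oxygen is now a neutral hydroxyl group, and its carbon has a double bond to C2, which keeps the chlorine.

Gas phase, electronic energies, barriers from the reactant at its lowest located minimum; the geometries come from B3LYP-D3(BJ)/def2-SVP.

-0.2 kcal/mol: by so much this step's barrier moves from M06-2X/def2-TZVP, 20.8 kcal/mol, to ωB97M-V/def2-TZVP, 20.6 kcal/mol.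

Its class, 130 steps computed alike, has a median of -0.7 kcal/mol for that change, with eight of ten from -1.4 kcal/mol to -0.2 kcal/mol: this step lies at the upper edge of that span.

What to allow for on a next step of this class computed alike: 0.7 kcal/mol around the barrier at M06-2X/def2-TZVP with the class's median added, as in eight of ten or more of these steps.

For this step too the sum came within the allowance: 20.1 kcal/mol, 0.5 kcal/mol from its barrier at ωB97M-V/def2-TZVP; without the median added the miss is 0.2 kcal/mol; this step is itself among the 130 steps counted.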